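`[CH:3]#[N+:5][NH-:9].N#CC[N:8]=[CH2:4]`

The bonds of this step change within a ring of five atoms: C3, N5, N9, C4 and N8. The reaction as drawn is `[CH:3]#[N+:5][NH-:9].N#CC[N:8]=[CH2:4]>>N#CC[N:8]1[CH:3]=[N:5][NH:9][CH2:4]1`. As drawn, from left to right, this step is a 1,3-dipolar cycloaddition of a nitrile imine to an imine. Partner A is `[CH:3]#[N+:5][NH-:9]`, which bears C3, N5 and N9, and partner B is `[CH2:4]=[N:8]CC#N`, which bears C4 and N8.

On the left, C3 carries one hydrogen and is joined by a triple bond to N5, which bears the formal positive charge; N9 bears a hydrogen and the formal negative charge. In partner B, C4 is a methylene end, double-bonded to N8, and N8 also carries a methylene group that bears the cyano group. On the right, a single ring holds all five atoms. Two bonds must form, C3-N8 and N9-C4. N8-C4 drops to a single bond, and C3-N5, triple on the left, is drawn double on the right. The cyano group stands outside the ring and is drawn alike on both sides. C3 and C4, the carbon ends of the new bonds, carry only hydrogen besides their ring neighbours.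

Several matters are open. Do the new bonds arise in a single passage over one saddle point, or does an intermediate lie between? How far apart are the reacting ends at the transition state, and how much of each bond change has happened there? Which partner gives up electrons? How high is the barrier, and where does the step end?

Along the path the bonds change in one stage, and the saddle point has a single imaginary frequency of 346i cm-1. Its geometry shows lengths of 2.14 Å for C3-N8 and 2.36 Å for N9-C4 at the transition state. The finished ring has a C3-N8 distance of 1.40 Å at the product end of the path and an N9-C4 distance of 1.47 Å.

The bond orders are of Wiberg's kind, in the IAO basis and the charges are IAO charges, at B3LYP-D3(BJ)/def2-SVP. On that scale, the saddle point holds a bond order of 0.28 for C3-N8 at the transition state and a bond order of 0.23 for N9-C4. How much of the way is that? C3-N8 has covered 26% of the way to its product bond order, and N9-C4 has covered 23% of the way to its product bond order. Among the bonds already drawn, the same structure holds a bond order of 2.09 for C3-N5, a bond order of 1.72 for N8-C4 and a bond order of 1.48 for N5-N9. The transition state is early. Electrons pass between the partners at this point as well: partner A has given up 0.04 e of charge at the transition state, and partner B has taken up 0.04 e of charge at the transition state.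

What does it cost to reach this structure? Unless something else is named, an energy here is a free energy (low modes after Grimme, 1 M) at ωB97X-D/def2-TZVP on geometries from B3LYP-D3(BJ)/def2-SVP in the gas phase, and a barrier is counted from the complex of the two partners. The calculation arrives at a barrier in free energy (low modes after Grimme, 1 M) above the complex of the two partners at ωB97X-D/def2-TZVP//B3LYP-D3(BJ)/def2-SVP in the gas phase that comes to 14.8 kcal/mol. The step closes with a -47.9 kcal/mol reaction energy in free energy (low modes after Grimme, 1 M) between the minima at the two ends of the path at ωB97X-D/def2-TZVP//B3LYP-D3(BJ)/def2-SVP in the gas phase.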